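The bonds that have to be made and broken, named by their atom labels, stand in the reaction `C/[CH:5]=[CH:7]\CO.Fc1c(F)c(F)c([C:3](=[O:4])[O:8][OH:1])c(F)c1F>>C[C@@H:5]1[C@H:7](CO)[O:1]1.Fc1c(F)c(F)c([C:3]([OH:4])=[O:8])c(F)c1F`. The step drawn here, read from left to right, is an epoxidation of an alkene by a peracid (the Prilezhaev reaction). The alkene partner `C/[CH:5]=[CH:7]\CO` is an allylic alcohol with a chain of four carbons: its double bond joins C5 and C7, and each of these two atoms bears one hydrogen. C5 also bears a methyl group and C7 a hydroxymethyl group, and the two groups are drawn cis across the double bond. The peracid `Fc1c(F)c(F)c([C:3](=[O:4])[O:8][OH:1])c(F)c1F` has a pentafluorophenyl ring, a six-membered carbon ring with a fluorine on each of its five free positions, attached to the carbonyl carbon C3. C3 is double-bonded to O4 and single-bonded to O8; O8 is bonded to O1, and O1 bears H1. The peroxy chain therefore runs C3, O8, O1, H1. O1 is the oxygen that passes to the alkene: C5-O1 forms and C7-O1 forms, while O1-O8 breaks. O1-H1 breaks as well, and H1-O4 forms. C5-C7 drops to a single bond. C3-O4 drops to a single bond, and O8-C3 rises to a double bond. The epoxide `C[C@H:5]1[O:1][C@H:7]1CO` has a new three-membered ring of C5, C7 and O1, and the other product `[O:8]=[C:3]([OH:4])c1c(F)c(F)c(F)c(F)c1F` is pentafluorobenzoic acid, in which O8 is now the carbonyl oxygen and O4 is the hydroxyl oxygen bearing the former H1. The geometries come from B3LYP-D3(BJ)/def2-SVP; the barriers, electronic energies in the gas phase, count from the separated molecules. From M06-2X/def2-TZVP to ωB97M-V/def2-TZVP this step's barrier goes from 19.2 kcal/mol to 15.1 kcal/mol: by -4.1 kcal/mol. For that change the class's median is -3.9 kcal/mol over 149 steps computed alike; eight of ten lie between -4.4 kcal/mol and -3.1 kcal/mol; this step lies inside that span. In eight of ten or more of these steps the class's median, added to the barrier at M06-2X/def2-TZVP, gave the barrier at ωB97M-V/def2-TZVP to within 0.8 kcal/mol: on a next step of the class computed alike allow for that much. For this step too the sum came within the allowance: 15.3 kcal/mol, 0.2 kcal/mol from its barrier at ωB97M-V/def2-TZVP.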